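`C=[C:1]([C:7](C)=O)/[C:8](N)=[CH:9]\C`

Question: what does replacing the methyl group on C7 by hydrogen do to the shift of the carbonyl carbon from C1 to C9, in barrier and in the transition state?

The two reactants are `C=[C:1]([C:7](C)=O)/[C:8](N)=[CH:9]\C` and `C=[C:1]([CH:7]=O)/[C:8](N)=[CH:9]\C`. In both, C7 is a carbonyl carbon bonded to C1. C1 carries a terminal methylene group and is bonded to C8. C8 bears the amino group and is double-bonded to C9, which carries a methyl group and one hydrogen. The products are `C=[C:1]=[C:8](N)[CH:9](C)[C:7](C)=O` and `C=[C:1]=[C:8](N)[CH:9](C)[CH:7]=O`. Setting reactant beside product, C7-C9 forms and C1-C7 breaks, while C8-C9 drops to a single bond and C8-C1 rises to a double bond. The four reacting atoms C1, C7, C9 and C8 make up a four-membered ring at the transition state. The varied group sits directly on C7, the one atom that takes part in both the forming and the breaking bond.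

From the structures one would expect the surroundings of C7 to count for the barrier. The forecaster pictured C7 at the transition state as partly bound to both C1 and C9. The forecaster reasoned that hydrogen would take up the least room there, and that it would leave the carbonyl carbon more willing to accept a new bond from C9. The forecaster argued that a methyl group would occupy space next to both changing bonds and would hand some electron density to C7. The forecaster judged that any stabilisation by the methyl group would weigh less than these two penalties, so the acetyl group should shift with more difficulty than the formyl group.

For the energies, unless something else is named, an energy here is an electronic energy at B3LYP-D3/TZVP in the gas phase, and a barrier is counted from the reactant as the data set optimised it on its own. The energies are the RGD1 data set's own, at B3LYP-D3/TZVP; the set assigned each saddle point to its reaction with a trained classifier and reports no path followed from any of them at a DFT level; bond orders and charges are ours, at B3LYP-D3(BJ)/def2-SVP on the data set's geometries. The calculation gives the effect of the one change directly: the barrier in electronic energy at B3LYP-D3/TZVP in the gas phase (above the reactant as the data set optimised it on its own) of the methyl member lies 1.6 kcal/mol above that of the hydrogen member. On which member: the blind forecast that the hydrogen member would have the lower barrier holds: the barrier in electronic energy at B3LYP-D3/TZVP in the gas phase (above the reactant as the data set optimised it on its own) for the methyl member, 57.5 kcal/mol, is higher than that for the hydrogen member, 55.9 kcal/mol. On the size of the gap: the blind forecast of 2.5 kcal/mol for the gap by which the hydrogen member would lie below the other, both barriers taken in electronic energy at B3LYP-D3/TZVP in the gas phase (above the reactant as the data set optimised it on its own), came out 0.9 kcal/mol too large, which counts as a hit.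

Now the two transition states. A word on the measure: the bond orders are of Wiberg's kind, in the IAO basis, at B3LYP-D3(BJ)/def2-SVP on the data set's geometries. The forming bond is taken up at this point, and the calculation finds that the share of its change in bond order that C7-C9 has made at the transition state of the hydrogen member, 73%, and that at the transition state of the methyl member, 74%, are about the same. Its length is next: C7-C9 at the transition state of the hydrogen member, 1.74 Å, and that bond at the transition state of the methyl member, 1.75 Å, are about the same. For the breaking bond, the share of its change in bond order that C1-C7 has made at the transition state of the hydrogen member, 34%, and the share of its change in bond order that C7-C1 has made at the transition state of the methyl member, 31%, are about the same, and in length C1-C7 at the transition state of the hydrogen member, 1.73 Å, and C7-C1 at the transition state of the methyl member, 1.71 Å, are about the same. Within each member the two bonds can be set side by side: at the transition state of the methyl member, C7-C9 is further along than C7-C1, and at the transition state of the hydrogen member, C1-C7 is less advanced than C7-C9. On the position of the saddle point between the two sides, the transition state is central in both members. As for the product side, the calculation finds that the reaction energy in electronic energy at B3LYP-D3/TZVP in the gas phase (between the molecules of the two sides, each as the data set optimised it on its own) for the methyl member, 12.8 kcal/mol, is lower than that for the hydrogen member, 15.1 kcal/mol.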